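Let us start with the bonds you have to make and break in this reaction: `N#Cc1cccc([CH2:4][OH:8])c1.C/[CH:6]=[N:9]/C>>N#Cc1cccc([CH:4]=[O:8])c1.C[CH2:6][NH:9]C`. As drawn, from left to right, this step is an uncatalysed transfer of two hydrogens from an alcohol to an imine.

Which bonds are new? H4-C6 forms and H8-N9 forms, and that gives you two new bonds, each of them to a hydrogen. Which are lost? H4-C4 breaks and O8-H8 breaks, and that gives you two broken bonds, again each of them to a hydrogen. Follow the two hydrogens and the bookkeeping is easy to see. H4 travels from carbon to carbon, from C4 to C6. H8 travels from oxygen to nitrogen, from O8 to N9. Is that the whole list? Two heavy-atom bonds remain, one in each molecule: C4-O8 rises to a double bond, and C6-N9 drops to a single bond.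

Now look at what each reacting atom carries. Take the alcohol `N#Cc1cccc([CH2:4][OH:8])c1`. It is a benzene ring with a cyano group and a hydroxymethyl group, and these two substituents stand meta to each other. C4 is the carbon of that hydroxymethyl group. You find four things on it: the ring, O8, H4 and a further hydrogen. So C4 is a benzylic carbon, and the further hydrogen stays on it through the whole step. O8 carries H8 and nothing else beyond C4. The cyano group stands on the ring, away from the reacting atoms, and none of its bonds is on our list.

What about the partner? The imine `C/[CH:6]=[N:9]/C` is a small molecule. C6 carries a methyl group and one hydrogen, and it is doubly bonded to N9. N9 carries a methyl group of its own and, as drawn, has no hydrogen. So each end of the carbon-nitrogen double bond bears one methyl group.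

What do you have at the end? The alcohol has become the aldehyde `N#Cc1cccc([CH:4]=[O:8])c1`, with C4 now bearing the ring, one hydrogen and O8. The imine has become the amine `C[CH2:6][NH:9]C`: C6 now bears its methyl group and two hydrogens, one of them the former H4, and N9 bears its methyl group, C6 and the former H8.

How far a bond has come means the share that it has made of its change in Wiberg bond order between the path's two ends; energies are electronic, at B3LYP-D3(BJ)/def2-SVP, in the gas phase, counted from the complex of the two partners. The step has a barrier of 32.0 kcal/mol and a reaction energy of +2.3 kcal/mol. The saddle point in numbers: H4-C6 1.56 Å (bond order 0.29), H8-N9 1.12 Å (bond order 0.63), H4-C4 1.26 Å (bond order 0.61) and O8-H8 1.42 Å (bond order 0.26). The 38 steps of its class, computed alike, have a median of 52% for how far the four forming and breaking bonds have come at the saddle point, and eight of ten lie between 49% and 56%; here it is 50% on the mean: this step lies at the lower edge of that span, within a point of its end. Up to a reaction energy of +2.2 kcal/mol, their median, these steps make up the less uphill half, with saddle points at a median of 50%; the other half at 53%: in this class the bonds have come less far at the saddle points of the less uphill steps; this step is of the more uphill half. Three classes, computed alike and ordered by their median reaction energies, each with that median and, behind it, the median of how far the bonds have come at its saddle points: 123 steps of the kind a 1,3-dipolar cycloaddition of an azomethine ylide to an alkyne: -67.2 kcal/mol, 21%; 53 steps of the kind a transfer of two hydrogens from an amine borane to an imine: -19.8 kcal/mol, 38%; this step's own class, 38 steps: +2.2 kcal/mol, 52%. Within 4 points of the median of this step's class: there lie eight of ten or more of its steps, and so much a next step of the class has to allow for; less far the less uphill that next step is.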